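`C[C@@H:4]1[CH2:2][C:3](=O)[C@@H:1]1C`

Question: which bonds change in this step, and how far and which way is its barrier corrected? The bonds change in a ring of four reacting atoms at the saddle point, C1, C3, C2 and C4, in the step `C[C@@H:4]1[CH2:2][C:3](=O)[C@@H:1]1C>>C[CH:1]=[C:3]=O.C[CH:4]=[CH2:2]`. This step is classed by the bonds that change in it: two carbon-carbon bonds break and two carbon-carbon single bonds become double bonds; the other members are steps that start from one molecule, taken from two public data sets and computed anew, that share this pattern. Membership goes by the changing bonds and by which of them share an atom, not by what else the molecule bears; the largest member has 10 non-hydrogen atoms. The reactant is a cyclobutanone with two methyl groups on neighbouring ring carbons. Its ring is drawn with four carbon atoms, and C3 is the carbonyl carbon, double-bonded to oxygen. On one side of C3 stands C1, which bears a methyl group and one hydrogen. On the other side stands C2, a methylene carbon. C4 completes the ring between C1 and C2 and bears the second methyl group and one hydrogen. C1 and C4 are both drawn as stereocentres. Two ring bonds break in the same step, C1-C4 and C2-C3, which lie opposite each other and share no atom. C1-C3 rises to a double bond, and C4-C2 rises to a double bond. The ring is gone, and there are two molecules in its place. One is methylketene, `C[CH:1]=[C:3]=O`, in which C3 bears two double bonds, one to C1 and one to oxygen. The other is propene, `[CH2:2]=[CH:4]C`, in which C2 is the methylene end of a double bond to C4. In this class one molecule passes through the saddle point; level, geometries and harmonic frequencies: B3LYP-D3(BJ)/def2-SVP; an ideal gas, 298.15 K, 1 atm; barriers count from the minimum at the reactant end of the path. Three terms lead from the electronic barrier to the free energy of activation: zero-point energy, thermal enthalpy, and minus the temperature times the entropy, each as a change. A correction of -2.7 kcal/mol leads from this step's barrier of 52.9 kcal/mol in electronic energy to 50.2 kcal/mol in free energy. A lone molecule gives up neither its translation nor much of its rotation on the way up, so the entropy term stays small: -0.3 kcal/mol. 63 steps counted for the class: a median correction of -3.3 kcal/mol, four in five between -5.0 kcal/mol and -1.7 kcal/mol; this step's correction lies inside that range. With 3.3 kcal/mol taken off, the electronic barrier met the barrier in free energy within 1.7 kcal/mol in at least four of five counted steps; the same serves for a further step of the class. Tried on this step: 52.9 kcal/mol with 3.3 kcal/mol taken off comes to 49.6 kcal/mol; the calculation gives 50.2 kcal/mol: 0.6 kcal/mol off, inside the margin.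

How often such an estimate holds was counted on some computed cases of the class; for further cases it may hold less often.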